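Student: How high is the barrier for this step, `c1c2c(ccc1)n(C[CH:6]=[CH2:5])cc2C1=NS(c2ccccc2N1)(=O)=O.C1C(CCCC1)[C:1]#[N+:7][O-:3]>>C1CCCC([C:1]2[CH2:5][C@@H:6](Cn3c4ccccc4c(C4Nc5ccccc5S(=O)(=O)N=4)c3)[O:3][N:7]=2)C1`, and how long are the two forming bonds at the transition state?

Tutor: The forecaster's first thought was that the alkene of the allyl group should be essentially unactivated. The forecaster was shown the drawings, the bonds that change, the method and what was asked, and no number. It reasoned that the indole nitrogen was a methylene group away from the alkene and would exert only a mild inductive pull. The forecaster judged the ring system with the sulfur too remote to affect the alkene electronically. The forecaster thought that nitrile oxides were reactive dipoles, since the nearly linear unit would have to bend only moderately. It reasoned from the barrier it expected for simple alkyl nitrile oxides and terminal alkenes. It reasoned that both partners here were large and polarizable. It thought that dispersion contact between the cyclohexyl ring and the indole framework should stabilize the transition state. Attraction between the dipole and the polar heterocycle should add to that, to the forecaster's mind. The forecaster expected the barrier here to be below that simple case. For the forming bonds, it expected C5-C1 to be the shorter contact because C1 would attack the less substituted end. It expected C6-O3 to be the longer distance because the oxygen end of the dipole would make a longer reach.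

Let us read the drawing before any number. In the reactants, C5 and C6 are the two alkene carbons of the allyl group, and C1 carries the cyclohexyl ring and is triply bonded to N7, which bears O3. In the product, C5-C1 and C6-O3 are new bonds, C5-C6 drops to a single bond, and C1-N7 drops to a double bond. The product holds a new five-membered ring. As drawn, the step is a cycloaddition of a nitrile oxide to a terminal alkene.

With the structures read, we can go to the energies. The origin of the structures and energies is a neural network potential, OrbMol v2. The potential was fitted to ωB97M-V/def2-TZVPD. Geometries and energies both carry a correction from a small network trained on like steps at the potential's target DFT level. The zero is the separate molecules, in gas-phase electronic energy. For this addition the calculation arrives at a 2.0 kcal/mol barrier. The blind forecast of 11.0 kcal/mol for the barrier ended up 9.0 kcal/mol too high. Across the whole step the calculation yields an energy of reaction of -59.1 kcal/mol between the separate, relaxed molecules of the two sides. One starting conformer stands behind the barrier.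

Next, how far have the bonds changed at the saddle point? Wiberg bond orders and charges are those of GFN2-xTB. For the two forming bonds the saddle point shows a bond order of 0.27 for C5-C1 in the transition state and a bond order of 0.19 for C6-O3. Alongside these stand a bond order of 1.69 for C5-C6, a bond order of 2.11 for C1-N7 and a bond order of 1.34 for N7-O3. As for charge, the substrate has given up electron density at the transition state, and the cyclohexyl nitrile oxide has taken up electron density at the transition state. The two new bonds appear as C5-C1 at 1.51 Å at the product end of the path and C6-O3 at 1.45 Å at the product end.

Now your second question, the forming bonds at the saddle point. The computed structure has C5-C1 measuring 2.15 Å in the transition state. The forecast of 2.22 Å for C5-C1 lay 0.07 Å too long. On the oxygen side comes C6-O3 at 2.29 Å at the transition state. The forecast of 2.37 Å for C6-O3 proved 0.08 Å too long.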